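`CC(C)O/[CH:6]=[CH:1]\[CH2:7][O:4][C:3]#[N:2]>>CC(C)O[C@@H:6]([CH:1]=[CH2:7])[N:2]=[C:3]=[O:4]`

`C1COC(/[CH:6]=[CH:1]\[CH2:7][O:4][C:3]#[N:2])O1>>C1COC([C@@H:6]([N:2]=[C:3]=[O:4])[CH:1]=[CH2:7])O1`

The two reactions drawn here belong to one class: read from left to right, each is a [3,3]-sigmatropic rearrangement of an allylic cyanate or thiocyanate to an isocyanate or isothiocyanate.

The isopropoxy member and the 1,3-dioxolan-2-yl member share one reacting skeleton. A cyanate unit of O4, C3 and N2, with C3 triply bonded to N2, is attached through O4 to the methylene carbon C7. C7 is bonded to C1, and C1 is doubly bonded to C6. In each reaction, N2-C6 forms and O4-C7 breaks in the same step. C1-C6 drops to a single bond, and C7-C1 rises to a double bond. C3-O4 rises to a double bond, and N2-C3 is drawn as a double bond in the product. At the transition state, the reacting atoms form a ring of six atoms.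

The one group that is changed sits on C6, an atom that gains a bond. In the isopropoxy member it is an isopropoxy group, joined to C6 through its oxygen. In the 1,3-dioxolan-2-yl member it is a saturated five-membered ring of two oxygens and three carbons, joined to C6 through the ring carbon between the two oxygens. The products are isocyanates: C6 becomes a stereocentre bearing the changed group, a hydrogen, the isocyanate group through N2 and a vinyl group whose terminal methylene is C7.

No lower barrier is named where the two lie within 1.0 kcal/mol; the kind of energy and the medium stay the same throughout: electronic energy, in the gas phase; both members' barriers are counted from the reactant at its lowest located minimum; no structure is optimised anew for either level: the geometries are those of B3LYP-D3(BJ)/def2-SVP.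

The isopropoxy member's barrier stands at 9.3 kcal/mol and the 1,3-dioxolan-2-yl member's at 16.8 kcal/mol at B3LYP-D3(BJ)/def2-SVP; the gap is 7.5 kcal/mol, and the lower barrier is the isopropoxy member's.

At ωB97M-V/def2-TZVP, the isopropoxy member has a barrier of 13.1 kcal/mol and the 1,3-dioxolan-2-yl member one of 20.8 kcal/mol; the gap is 7.7 kcal/mol, and the lower barrier is the isopropoxy member's.

The change from B3LYP-D3(BJ)/def2-SVP to ωB97M-V/def2-TZVP moves the isopropoxy member's barrier by +3.8 kcal/mol and the 1,3-dioxolan-2-yl member's by +4.0 kcal/mol; taken as the 1,3-dioxolan-2-yl member's barrier less the isopropoxy member's, the gap is +7.5 kcal/mol at B3LYP-D3(BJ)/def2-SVP and +7.7 kcal/mol at ωB97M-V/def2-TZVP, a move of 0.2 kcal/mol.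

Among 206 counted pairs that 148 reactions of the class form, by size, the median move is 5.0 kcal/mol for a barrier and 0.7 kcal/mol for a gap, and eight gaps of ten move by 1.5 kcal/mol or less; of the 141 pairs whose gap is called at B3LYP-D3(BJ)/def2-SVP, the order at ωB97M-V/def2-TZVP is the same in 126, the reverse in none and too close to call in 15; this pair is among those counted.

As for a further pair of this class, the gap at B3LYP-D3(BJ)/def2-SVP stands for the gap at ωB97M-V/def2-TZVP, give or take 1.5 kcal/mol in eight cases of ten; against a gap's 0.7 kcal/mol, a barrier's own median move is 5.0 kcal/mol: twice as much or more; what is counted is what the change of level does to a pair's gap, not the error of either level.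

This pair's own move of the gap, 0.2 kcal/mol, lies within the 1.5 kcal/mol that covers eight cases of ten; the pair's order holds: the isopropoxy member has the lower barrier at B3LYP-D3(BJ)/def2-SVP and at ωB97M-V/def2-TZVP.

How often such an estimate holds was counted on some computed cases of the class; for further cases it may hold less often.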